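Faced with `CC(C)(C)Oc1cn[c:8]([N:6]=[N+:5]=[N-:7])[n:9]c1>>CC(C)(C)Oc1cn[c:8]2[n:6][n:5][n:7][n:9]2c1`, the forecaster reasoned that the terminal azide nitrogen N7 would attack the ring nitrogen N9 beside C8. As drawn, from left to right, this step is an azide-tetrazole ring closure. As drawn, C8 carries the azide chain N6, N5, N7 and is also bonded to N9, while a tert-butoxy group stands elsewhere on the pyrimidine ring. The product carries a five-membered ring fused to the six-membered ring, and the one bond drawn as new is N9-N7.

The forecaster pictured the barrier as the cost of bending the linear azide. It should also cost energy to bring N7 in over N9 against lone-pair repulsion, and that approach should partly disturb the electron sextet of the pyrimidine ring. The forecaster assumed that the azide would already be turned with N7 toward N9. That arrangement should make the reorganization geometrically easy. The tert-butoxy group should donate electrons into the ring, and the forecaster mistakenly took this to slightly enrich N9, though N9 is meta to the group and the donation goes to the ortho and para carbons. On that premise, the donation should modestly ease the barrier. The forecaster judged that these costs and reliefs would come to a single figure for the barrier.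

For the transition state, the forming N9-N7 bond should lie roughly midway between a nonbonded contact and a single bond. The azide should already be appreciably bent there. The forecaster inferred a length for N9-N7 from that midpoint and concluded that the transition state would be central.

Three questions remain for the calculation: how high the climb is, how long the new bond is at the saddle point, and where along the path the saddle point sits. The setting, unless another is named: electronic energy, ωB97M-V/def2-TZVP//B3LYP-D3(BJ)/def2-SVP, the gas phase, with a barrier measured from the minimum at the reactant end of the path. For this ring closure, level after level on the same structures (the saddle point and the minima on both sides, from B3LYP-D3(BJ)/def2-SVP), the barrier in electronic energy above the minimum at the reactant end of the path in the gas phase reads 24.9 kcal/mol at B3LYP-D3(BJ)/def2-SVP, 24.7 kcal/mol at B3LYP-D3(BJ)/def2-TZVP, 26.7 kcal/mol at M06-2X/6-311+G(d,p), 25.4 kcal/mol at M06-2X/6-31G(d) and 24.2 kcal/mol at ωB97M-V/def2-TZVP. The blind forecast of 22.0 kcal/mol for the barrier in electronic energy above the minimum at the reactant end of the path at ωB97M-V/def2-TZVP//B3LYP-D3(BJ)/def2-SVP in the gas phase turned out 2.2 kcal/mol too low.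

Two continuum media enter next, the first of them toluene. At B3LYP-D3(BJ)/def2-SVP, in electronic energy, the SMD (solvation model based on density) continuum model of toluene in place of the gas phase lowers the barrier, counted from the reactant at its lowest located minimum, by 1.7 kcal/mol. For the second medium, at B3LYP-D3(BJ)/def2-SVP, in electronic energy, the SMD (solvation model based on density) continuum model of acetonitrile in place of the gas phase lowers the barrier, counted from the reactant at its lowest located minimum, by 3.0 kcal/mol. Across the whole step the calculation has a reaction energy that comes to 0.7 kcal/mol in electronic energy between the minima at the two ends of the path at ωB97M-V/def2-TZVP//B3LYP-D3(BJ)/def2-SVP in the gas phase. Between the two ends, the path runs in one stage.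

The forming bond comes next: the optimised structures have an N9-N7 distance of 1.35 Å at the product end of the path and an N9-N7 distance of 1.94 Å at the transition state. For that contact at the saddle point, the forecast of 2.05 Å for N9-N7 turned out 0.11 Å too long, which counts as a hit.

Bonding at the saddle point needs a definition of its terms. By bond order is meant the Wiberg bond order in the IAO basis, by charge the IAO charge, at B3LYP-D3(BJ)/def2-SVP. The optimised saddle point has N9-N7 with a bond order of 0.48 at the transition state, beside C8-N6 with a bond order of 1.20 and N5-N7 with a bond order of 2.06. Charge can be followed on the two atoms of the new bond. The calculation places -0.33 e on N9 at the reactant end of the path and then -0.19 e on N9 at the transition state. On the terminal azide nitrogen it places -0.13 e on N7 at the reactant end of the path and then -0.07 e on N7 at the transition state. N9-N7 has covered 39% of the way to its product bond order. As to the position of the saddle point along the path, the blind forecast that the transition state would be central does not hold: the transition state is early.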